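Let us begin with what the forecaster could see: the drawn structures, the bonds that change, the level, the medium and the question asked, and none of the numbers of the calculation. We put the step on the board as it came: `C[C@:5]12C[C@H](C(F)(F)F)[C@H:4]([CH:9]=[N:6]1)[N:1]=[N:2]2>>C[C:5]1=[N:6][CH:9]=[CH:4][C@@H](C(F)(F)F)C1.[N:1]#[N:2]`

The step drawn here, read from left to right, is a retro-Diels-Alder loss of dinitrogen from the bicyclic adduct of an azine and an alkene.

Let us read the left-hand side slowly. The reactant is bicyclic. C5 is a bridgehead carrying a methyl group, and it is bonded to N2, to N6 and to a methylene carbon. C4 is the other bridgehead, bonded to N1, to C9 and to the carbon that bears the trifluoromethyl group. Three links run between the bridgeheads: N1 and N2 joined by a double bond, C9 and N6 joined by a double bond, and the two carbons just named. Two bonds break, C5-N2 and N1-C4. C5-N6 rises to a double bond, C4-C9 rises to a double bond, N1-N2 rises to a triple bond, and C9-N6 drops to a single bond. N1 and N2 leave as dinitrogen. What stays behind is a six-membered ring with one nitrogen in it.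

Now we follow what the forecaster expected. The forecaster pictured both carbon-nitrogen bonds of the bridge breaking in one motion. The forecaster reasoned that these two bonds are not equivalent. The forecaster supposed that positive character developing at C5 should be stabilised by the lone pair on N6, which is probably mistaken, as this in-plane imine lone pair is poorly aligned with the breaking C5-N2 bond. The forecaster judged that stabilisation at C4 would be weaker. The forecaster concluded that C5-N2 would be stretched further than N1-C4 at the transition state. The forecaster argued that both bonds must stretch considerably before the electrons can reorganise. The transition state should therefore stand midway along the path. The forecaster thought of the barrier as that of a concerted loss of dinitrogen with nothing to assist it.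

Now to the board with the energies, and we want a common footing first: energies are given in electronic energy at ωB97M-V/def2-TZVP//B3LYP-D3(BJ)/def2-SVP in the gas phase, unless something else is named, and a barrier is counted from the reactant at its lowest located minimum. For the step as a whole the calculation gives a reaction energy of -35.6 kcal/mol in electronic energy between the separate, relaxed molecules of the two sides at ωB97M-V/def2-TZVP//B3LYP-D3(BJ)/def2-SVP in the gas phase.

Next comes the barrier, and we begin with a change of surroundings. Going from the gas phase to the SMD (solvation model based on density) continuum model of acetonitrile at B3LYP-D3(BJ)/def2-SVP, in electronic energy, raises the barrier, counted from the reactant at its lowest located minimum, by 2.0 kcal/mol. Going from the gas phase to the SMD (solvation model based on density) continuum model of toluene at B3LYP-D3(BJ)/def2-SVP, in electronic energy, moves the barrier, counted from the reactant at its lowest located minimum, by 0.9 kcal/mol, which counts as about the same.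

Then the climb itself, at each level in turn. The barrier in electronic energy above the reactant at its lowest located minimum in the gas phase, always with the saddle point and the minima on both sides as optimised at B3LYP-D3(BJ)/def2-SVP, comes to 6.7 kcal/mol at B3LYP-D3(BJ)/def2-SVP, 5.3 kcal/mol at B3LYP-D3(BJ)/def2-TZVP, 9.7 kcal/mol at M06-2X/6-31G(d), 11.4 kcal/mol at ωB97X-D/def2-SVP and 10.0 kcal/mol at ωB97M-V/def2-TZVP. The blind forecast of 28.0 kcal/mol for the barrier in electronic energy above the reactant at its lowest located minimum at ωB97M-V/def2-TZVP//B3LYP-D3(BJ)/def2-SVP in the gas phase lies 18.0 kcal/mol over the calculated value.

We turn to the lengths, one bridge bond at a time. At C5 the optimised structures have a C5-N2 distance of 1.52 Å at the reactant end of the path and a C5-N2 distance of 1.80 Å at the transition state. The forecast of 2.20 Å for C5-N2 is 0.40 Å longer than the calculated value.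

At C4 the calculation has an N1-C4 distance of 1.52 Å at the reactant end of the path and an N1-C4 distance of 1.84 Å at the transition state. The forecast of 2.02 Å for N1-C4 is 0.18 Å longer than the calculated value. Side by side, C5-N2 at the transition state, 1.80 Å, is shorter than N1-C4, 1.84 Å.

Now to the bonds themselves, where the bond orders are of Wiberg's kind, in the IAO basis and the charges are IAO charges, at B3LYP-D3(BJ)/def2-SVP. The two breaking bonds stand at a bond order of 0.57 for C5-N2 at the transition state and a bond order of 0.57 for N1-C4. The bonds of the ring answer with a bond order of 1.24 for C5-N6, a bond order of 1.24 for C4-C9 and a bond order of 1.59 for C9-N6. The leaving unit carries a bond order of 2.33 for N2-N1.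

Now the course of the change. Along the path the bonds change in one stage. Along the path N1-C4 and C5-N2 change together. C5-N2 has covered 37% of the way to its product bond order at the transition state, and N1-C4 has covered 38% of the way to its product bond order. On average the two breaking bonds stand at 38% of their change in bond order. At the transition state, N1-C4 and C5-N2 are about equally far along.

As for the place of the transition state on the path, the blind forecast that the transition state would be central does not hold: this is an early transition state.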